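`CCC[C:8]1=[C:1](C#N)[C:4](=[O:10])[C:6](=[O:2])[O:3]1>>CCC[C:8]([C:1](C#N)=[C:4]=[O:10])=[O:3].[C-:6]#[O+:2]`

`N#C[C:1]1=[C:8](c2ccc(Br)cc2)[O:3][C:6](=[O:2])[C:4]1=[O:10]>>N#C[C:1]([C:8](c1ccc(Br)cc1)=[O:3])=[C:4]=[O:10].[C-:6]#[O+:2]`

Read from left to right, both reactions drawn here are of one class: each is a loss of carbon monoxide from a furan-2,3-dione to an alpha-oxoketene.

Both reactants share one five-membered ring made up of C8, C1, C4, C6 and O3. C8 and C1 are joined by a double bond, and C1 bears a cyano group. C4 is a ketone carbon carrying O10, and C6 is the carbonyl carbon of a cyclic ester, carrying O2 and bonded to O3. In the propyl member and the 4-bromophenyl member alike, the same two bonds break, O3-C6 and C6-C4, and no new bond forms. C6 departs with O2 as carbon monoxide. The ring is thereby opened, leaving a chain that runs from O3 through C8 and C1 to C4 and O10. In this chain O3-C8 rises to a double bond, C1-C8 drops to a single bond and C4-C1 rises to a double bond; in the departing carbon monoxide C6-O2 rises to a triple bond. O3 ends as a ketone oxygen on C8, and C1, with its cyano group, belongs to the ketene unit with C4 and O10. The one group that differs stands on C8: a straight propyl chain in the propyl member, a phenyl ring with bromine para to C8 in the 4-bromophenyl member. C8 belongs to neither broken bond; it is bonded directly to O3, one end of O3-C6. Each reaction gives carbon monoxide and an alpha-oxoketene that keeps the group on C8.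

Two barriers that lie 1.0 kcal/mol or less apart count as too close to call; either member's barrier starts from the reactant at its lowest located minimum; electronic energy and the gas phase apply to every barrier here; one set of geometries, from B3LYP-D3(BJ)/def2-SVP, serves both levels. For the propyl member the barrier at M06-2X/def2-TZVP is 27.7 kcal/mol, for the 4-bromophenyl member it is 30.4 kcal/mol: the two lie 2.7 kcal/mol apart, and the propyl member has the lower barrier. The propyl member's barrier stands at 27.0 kcal/mol and the 4-bromophenyl member's at 29.1 kcal/mol at ωB97M-V/def2-TZVP; between the two lies a gap of 2.1 kcal/mol, the propyl member being the lower. Between M06-2X/def2-TZVP and ωB97M-V/def2-TZVP the two barriers move by -0.7 kcal/mol (the propyl member) and -1.3 kcal/mol (the 4-bromophenyl member); the 4-bromophenyl member's barrier less the propyl member's makes a gap of +2.7 kcal/mol before the change and of +2.1 kcal/mol after, a move of 0.6 kcal/mol. Across 345 counted pairs of 238 reactions in this class, the median size of a barrier's move is 1.2 kcal/mol, that of a gap's move 0.2 kcal/mol; 0.6 kcal/mol or less is the move of eight gaps in ten; among the 196 pairs with a called gap at M06-2X/def2-TZVP the order is the same at ωB97M-V/def2-TZVP for 186, the other way round for none and too close to call for 10; this pair is one of those counted. For a further pair of this class, the gap at ωB97M-V/def2-TZVP is usually found within 0.6 kcal/mol of the gap at M06-2X/def2-TZVP; a barrier by itself moves by 1.2 kcal/mol in the median, at least twice as far as a gap (0.2 kcal/mol); these numbers leave aside how near either level comes to the truth. For this pair the gap's move is 0.6 kcal/mol: within the 0.6 kcal/mol that covers eight cases of ten; the order of the two holds, with the propyl member the lower at M06-2X/def2-TZVP as at ωB97M-V/def2-TZVP.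

How often such an estimate holds was counted on some computed cases of the class; for further cases it may hold less often.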